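A: The ring in which the bonds change, in `C[C:8](=[CH2:9])[CH2:2][O:1][S@@:7](=O)c1ccc(Br)cc1>>C[C:8]([CH2:9][S:7](=O)(c1ccc(Br)cc1)=[O:1])=[CH2:2]`, has five atoms: S7, O1, C2, C8 and C9.
B: Walk round it. What is joined to what on the left side of the arrow?
A: C2 carries O1, and O1 carries S7. S7 also holds a second oxygen and the bromophenyl ring. C2 is bonded to C8, which bears a methyl group and stands double-bonded to the methylene end C9.
A: As drawn, from left to right, this step is a [2,3] rearrangement of an allyl sulfinate to an allyl sulfone.
B: And on the right side?
A: S7 now holds C9, the bromophenyl ring and two oxygens. C9-S7 forms and C2-O1 breaks. C9-C8 drops to a single bond, C8-C2 rises to a double bond, and O1-S7 gains double-bond character. The allyl unit has changed ends: C2 is now the methylene end.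
B: How high is the climb to the saddle point, from which point is it counted, and how far does the number move with the level?
A: From here on, energies are given in electronic energy at ωB97M-V/def2-TZVP//B3LYP-D3(BJ)/def2-SVP in the gas phase and a barrier is counted from the reactant at its lowest located minimum, unless something else is named. On that count the calculation has a barrier that comes to 38.7 kcal/mol above the reactant at its lowest located minimum, in electronic energy at ωB97M-V/def2-TZVP//B3LYP-D3(BJ)/def2-SVP in the gas phase.
B: One molecule here, with one saddle point. What other starting point is on offer?
A: A second count starts on the path itself, and it yields a barrier that comes to 36.9 kcal/mol above the minimum at the reactant end of the path, in electronic energy at ωB97M-V/def2-TZVP//B3LYP-D3(BJ)/def2-SVP in the gas phase.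
B: Keep the geometries and change the level. What comes out?
A: The barrier in electronic energy above the reactant at its lowest located minimum in the gas phase, always with the saddle point and the minima on both sides as optimised at B3LYP-D3(BJ)/def2-SVP, comes to 36.5 kcal/mol at B3LYP-D3(BJ)/def2-SVP, 36.3 kcal/mol at B3LYP/6-31G(d), 35.0 kcal/mol at B3LYP-D3(BJ)/6-31G(d), 40.0 kcal/mol at M06-2X/def2-TZVP and 38.7 kcal/mol at ωB97M-V/def2-TZVP.
B: Take the level of the geometries as the reference. How far does each shift go?
A: Set against B3LYP-D3(BJ)/def2-SVP, B3LYP/6-31G(d)//B3LYP-D3(BJ)/def2-SVP moves the barrier, counted from the reactant at its lowest located minimum, by 0.2 kcal/mol: the two values count as about the same; both barriers are in electronic energy in the gas phase. Then, set against B3LYP-D3(BJ)/def2-SVP, B3LYP-D3(BJ)/6-31G(d)//B3LYP-D3(BJ)/def2-SVP lowers the barrier, counted from the reactant at its lowest located minimum, by 1.5 kcal/mol; both barriers are in electronic energy in the gas phase.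
B: And the third shift?
A: Set against B3LYP-D3(BJ)/def2-SVP, M06-2X/def2-TZVP//B3LYP-D3(BJ)/def2-SVP raises the barrier, counted from the reactant at its lowest located minimum, by 3.5 kcal/mol; both barriers are in electronic energy in the gas phase.
B: Where does the step lead, then?
A: The step shows a reaction energy that comes to 2.8 kcal/mol between the minima at the two ends of the path, in electronic energy at B3LYP-D3(BJ)/def2-SVP in the gas phase. The path ends with a reaction energy that comes to -11.1 kcal/mol between the minima at the two ends of the path, in electronic energy at ωB97M-V/def2-TZVP//B3LYP-D3(BJ)/def2-SVP in the gas phase.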